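Here is the reaction as we have it on the board: `[H]/N=C(\C[CH:2](C)C)[C:1](=O)[OH:7]>>[H]/N=C1\C[C:2](C)(C)[C:1]1=O.[OH2:7]`. Among the atoms of the carboxylic acid group and the tertiary carbon-hydrogen unit, whose charge turns most toward negative on the way to the transition state?

The reactant `[H]/N=C(\C[CH:2](C)C)[C:1](=O)[OH:7]` is an imino acid with an isobutyl arm. The products are `[H]/N=C1\C[C:2](C)(C)[C:1]1=O`, a ring of four carbons, and water, `[OH2:7]`. C2-C1 and O7-H2 form; C2-H2 and C1-O7 break. We keep in mind that where the path ends, the product molecules lie side by side in one complex.

In e, and in the order reactant end of the path, transition state, product end, the named atoms bear these IAO charges, at B3LYP-D3(BJ)/def2-SVP: C2 -0.07, -0.15, 0.00; H2 0.12, 0.29, 0.34; O7 -0.48, -0.60, -0.70; C1 0.50, 0.43, 0.36. O7 is the hydroxyl oxygen of the acid group, bonded to the carbonyl carbon C1, and the largest shift toward negative charge among the named atoms on the way to the transition state is O7's: 0.12 e. H2 is the lone hydrogen on the carbon that bears the two methyl groups, and on the way to the transition state H2 has become more positive by 0.17 e: the largest such shift among the named atoms.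

Bond by bond, the Wiberg order (IAO basis, at B3LYP-D3(BJ)/def2-SVP) at the reactant end of the path, the transition state, the product end: C2-C1 0.00, 0.31, 0.91; O7-H2 0.00, 0.45, 0.88; C2-H2 0.93, 0.29, 0.00; C1-O7 1.07, 0.43, 0.01. C2-H2 is the tertiary carbon-hydrogen bond and C2-C1 is the bond that makes the ring; the calculation finds that of the bonds that form or break, C2-H2, which breaks, has come furthest at the transition state, 69% of its change in bond order, and C2-C1, which forms, least, 34%. C2-H2 makes up 53% of the stretching of the four forming and breaking bonds in the transition state's imaginary mode (1555i cm-1): the largest share. Reactant end of the path, transition state, product end: in that order, the sum of the Wiberg orders of the changing bonds that end at one atom: O7 (O7-H2 and C1-O7): 1.07, 0.88, 0.89, the transition state's neither the lowest nor the highest of the three by as much as 0.10; H2 (O7-H2 and C2-H2): 0.93, 0.74, 0.88, the transition state's the lowest of the three. For this pass through a ring of four reacting atoms we get a barrier of 89.6 kcal/mol in electronic energy above the minimum at the reactant end of the path at ωB97M-V/def2-TZVP//B3LYP-D3(BJ)/def2-SVP in the gas phase.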